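In `C[C:2]#[N+:6][C-:4](c1cccc([N+](=O)[O-])c1)[CH:7]=[CH2:3]>>C[C:2]1=[N:6][C:4](c2cccc([N+](=O)[O-])c2)=[CH:7][CH2:3]1`, a methyl group sits on C2 and a meta-nitrophenyl group sits on C4. C4 also carries the vinyl group, whose inner carbon C7 bears one hydrogen and whose terminal carbon C3 bears two. The step drawn here, read from left to right, is a 1,5-electrocyclisation of a C-vinyl nitrile ylide.

What is the reactant? It is an open chain running from C2 through N6, C4 and C7 to C3. C2 and N6 share a triple bond, N6 carries a formal positive charge, and C4, its neighbour, carries a formal negative charge. C7 and C3 share a double bond. The molecule as a whole is neutral.

Which bonds change? C2-C3 forms, and this new bond joins the two ends of the chain. C4-C7, a single bond in the reactant, rises to a double bond. C7-C3 drops to a single bond. C2-N6, triple in the reactant, is a double bond in the product.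

What is new in the product? It is a neutral five-membered ring. C2 bears its methyl group and is bonded to the methylene carbon C3, and C4 bears the meta-nitrophenyl group and a double bond to C7. N6 and C4 carry no formal charge.

B3LYP-D3(BJ)/def2-SVP, gas phase, for energies, geometries and harmonic frequencies alike; in this class one molecule passes through the saddle point, and both barriers count from the reactant at its lowest located minimum. Vibrations keep half a quantum each even at absolute zero: the zero-point energy; its change on the way to the saddle point goes into the barrier. This step's barrier: 11.7 kcal/mol in electronic energy, 11.2 kcal/mol with zero-point energy; the correction is -0.5 kcal/mol. Among 73 steps of this class the correction runs from -0.6 kcal/mol to -0.3 kcal/mol in four cases of five, with -0.5 kcal/mol as its median; the step told here lies inside that range. To estimate a further step of this class, take 0.5 kcal/mol off its electronic barrier and expect to be within 0.2 kcal/mol, as for at least four in five counted steps. Here: 11.7 kcal/mol less 0.5 kcal/mol leaves 11.2 kcal/mol, against 11.2 kcal/mol computed: 0.0 kcal/mol apart, inside the margin.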